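Which bonds have to be made and which broken, atom by atom, in `O=C(C(F)(F)F)[C:9]#[N+:5][S-:8].C1C[C:7](=[O:4])CCO1>>O=C(C(F)(F)F)[C:9]1=[N:5][S:8][C:7]2(CCOCC2)[O:4]1`?

As drawn, from left to right, this step is a 1,3-dipolar cycloaddition of a nitrile sulfide to a carbonyl group.

Two bonds form: C9-O4 and S8-C7. No bond breaks outright. C9-N5 drops to a double bond, and O4-C7 drops to a single bond.

Take the partners one at a time. The nitrile sulfide `O=C([C:9]#[N+:5][S-:8])C(F)(F)F` is an open chain of C9, N5 and S8. C9 is triple-bonded to N5, and N5 carries a formal positive charge. S8 stands at the end of the chain with a formal negative charge, and N5 is its sole neighbour. C9 also bears a carbonyl group, whose carbon holds a trifluoromethyl group.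

The ketone `[O:4]=[C:7]1CCOCC1` is a six-membered ring with one ring oxygen. Its carbonyl carbon is C7, double-bonded to O4. On each side of C7, two methylene groups lead to the ring oxygen.

The product is `O=C([C:9]1=[N:5][S:8][C:7]2(CCOCC2)[O:4]1)C(F)(F)F`, which holds a five-membered ring and a six-membered ring sharing one carbon atom. That shared atom is C7, which now carries O4 and S8 beside its two methylene neighbours. The new ring runs from C7 through O4 to C9, on to N5 and S8, and back to C7. C9 is now bonded to O4, to N5 and to the carbonyl carbon. Neither N5 nor S8 carries a formal charge in the product.

The structures are the gas-phase ones throughout, and a solvent model is laid on them in single-point calculations; the barriers told here are electronic energies, all at B3LYP-D3(BJ)/def2-SVP; every barrier is taken from the separated molecules. For this step a barrier of 4.1 kcal/mol in the gas phase stands beside one of 6.2 kcal/mol in a conductor-like polarizable continuum model of acetonitrile: the change of medium shifts the barrier by +2.1 kcal/mol. In the class as counted, 49 steps, the barrier shifts by a median of +3.8 kcal/mol, in eight of ten steps by +2.1 kcal/mol to +5.4 kcal/mol; this step, itself counted, lies at the lower edge of that span. With a further step of the class in view, its barrier in the gas phase plus 3.8 kcal/mol stands for the one in the conductor-like model of acetonitrile, the margin being 1.7 kcal/mol, the farthest that the span runs from its median; what the margin covers is the shift's spread among the counted steps, not a model's error. On the present step 4.1 kcal/mol plus 3.8 kcal/mol comes out at 7.9 kcal/mol; the calculation in the conductor-like model of acetonitrile gives 6.2 kcal/mol, a distance of 1.7 kcal/mol, inside the margin; without the 3.8 kcal/mol of the rule the gap is 2.1 kcal/mol.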